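In `C[C:8]1=[CH:12][CH2:3][CH2:1][CH:6]=[C:9]1F.O=C1OC(=O)[CH:11]=[CH:7]1>>C[c:8]1[cH:12][cH:3][cH:1][cH:6][c:9]1F.O=C1OC(=O)[CH2:11][CH2:7]1`, H3-C3 and C1-H1 have to break and H3-C7 and H1-C11 have to form: what does this step involve, and how high is its barrier?

As drawn, from left to right, this step is a transfer of two hydrogens from a dihydroarene to an alkene, drawn as one step.

The dihydroarene is `C[C:8]1=[CH:12][CH2:3][CH2:1][CH:6]=[C:9]1F`, a six-membered carbon ring. Going round it, the atoms are C8, C12, C3, C1, C6 and C9. C8 carries a methyl group and C9 carries a fluorine atom, and these two atoms are neighbours in the ring. C8-C12 and C6-C9 are the ring's two double bonds as drawn, and C12 and C6 each carry one hydrogen. C3 and C1 are the two saturated ring carbons; they stand next to each other, each with two hydrogens. One of those on C3 is H3, and one of those on C1 is H1.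

The alkene is `O=C1[CH:7]=[CH:11]C(=O)O1`, maleic anhydride, a five-membered ring of four carbons and one oxygen. C7 and C11 are its alkene carbons, joined by the double bond C7-C11. Each carries one hydrogen and one carbonyl carbon, and the two carbonyl carbons are linked through the ring oxygen.

H3 crosses from C3 to C7, and H1 crosses from C1 to C11. C7-C11 drops to a single bond. The five-membered ring is now that of `O=C1[CH2:7][CH2:11]C(=O)O1`, with two hydrogens on each of C7 and C11. C3-C1, C3-C12 and C1-C6 gain double-bond character. The six-membered ring is now the benzene ring of `C[c:8]1[cH:12][cH:3][cH:1][cH:6][c:9]1F`, with one hydrogen on each of C3 and C1.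

The two barriers told here count from the separated molecules; in this class two molecules meet at the saddle point; all at B3LYP-D3(BJ)/def2-SVP, geometries and harmonic frequencies too, as ideal gases at 298.15 K and 1 atm each. The Gibbs free energy of activation is the electronic barrier plus the changes in zero-point energy and thermal enthalpy, plus the entropy term, which is minus the temperature times the change in entropy. The correction of +8.1 kcal/mol carries this step's electronic barrier, 16.3 kcal/mol, to the barrier in free energy, 24.4 kcal/mol. +12.2 kcal/mol is the entropy term by itself: where two molecules moved and turned freely, one unit does so at the saddle point, and the rest has become vibration. Among 50 steps of this class the correction runs from +8.4 kcal/mol to +9.8 kcal/mol in four cases of five, with +8.7 kcal/mol as its median; the step told here lies under that range. The class's lesson for a further step: electronic barrier plus 8.7 kcal/mol for the barrier in free energy; a margin of 1.1 kcal/mol covered at least four in five counted steps. Here: 16.3 kcal/mol plus 8.7 kcal/mol makes 25.0 kcal/mol, against 24.4 kcal/mol computed: 0.6 kcal/mol apart, inside the margin; the margin is the longer of that range's two sides from the median, so a step beyond the end nearer the median can still lie inside it. On the same geometries the more reliable ωB97M-V/def2-TZVP gives this step an electronic barrier of 28.1 kcal/mol.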